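`CC(C)O[C@@H:3]([O:9][CH:8]=[CH2:4])[CH:5]=[CH2:6]`

Both reactants carry on C3 a hydrogen, the oxygen O9 and the vinyl group made of C5 and C6. O9 in turn bears a second vinyl unit, made of C8 and C4. In `[CH2:4]=[CH:8][O:9][C@@H:3]([CH:5]=[CH2:6])OC(C)C` the fourth substituent on C3 is an isopropoxy group, and in `[CH2:4]=[CH:8][O:9][C@@H:3]([CH:5]=[CH2:6])c1ccncc1` it is a 4-pyridyl group; everything else in the two molecules is the same. The varied group therefore sits directly on a reacting atom. In this step O9-C3 breaks and C4-C6 forms, while C3-C5 and C8-O9 each rise to a double bond and C4-C8 and C5-C6 each drop to a single bond. The drawn products show the outcome: O9 ends as the oxygen of an aldehyde on C8, C3 and C5 form the double bond that carries the varied group, and C6 and C4 become two methylene units in the chain. The reacting atoms form a ring of six atoms at the transition state, a boat in each member.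

The forecaster reasoned that O9-C3 would break ahead of the closing of C4-C6. That sequence would leave partial positive character on C3, and the forecaster expected a group able to donate electrons into that centre to ease the cleavage. The oxygen lone pair of the isopropoxy group was thought to push into C3 as the bond to O9 lengthened. The 4-pyridyl ring would offer conjugation with the forming double bond, but the forecaster judged its nitrogen to make it a weak donor toward C3. The forecaster concluded that the isopropoxy member would have the lower barrier, and it guessed a figure for the gap between the two.

The level is ωB97M-V/def2-TZVP//B3LYP-D3(BJ)/def2-SVP in the gas phase and the energies are given in electronic energy, unless something else is named; a barrier is counted from the reactant at its lowest located minimum. On the order of the two members, the blind forecast that the isopropoxy member would have the lower barrier holds: the barrier in electronic energy above the reactant at its lowest located minimum at ωB97M-V/def2-TZVP//B3LYP-D3(BJ)/def2-SVP in the gas phase for the 4-pyridyl member, 36.9 kcal/mol, is higher than that for the isopropoxy member, 31.4 kcal/mol. The blind forecast of 5.0 kcal/mol for the gap by which the isopropoxy member would lie below the other, both barriers taken in electronic energy above the reactant at its lowest located minimum at ωB97M-V/def2-TZVP//B3LYP-D3(BJ)/def2-SVP in the gas phase, came out 0.5 kcal/mol too small, which counts as a hit. In the calculation, the barrier in electronic energy above the reactant at its lowest located minimum at ωB97M-V/def2-TZVP//B3LYP-D3(BJ)/def2-SVP in the gas phase of the isopropoxy member lies 5.5 kcal/mol below that of the 4-pyridyl member.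

Each transition state can now be read bond by bond. Bond orders are Wiberg bond orders in the IAO basis, at B3LYP-D3(BJ)/def2-SVP. The varied group stands on C3. The next bond to ask about is O9-C3. For this bond, the share of its change in bond order that O9-C3 has made at the transition state of the isopropoxy member, 69%, is larger than that at the transition state of the 4-pyridyl member, 60%. Now the forming bond C4-C6: the two members are about the same in the mean share of their change in bond order that the two forming and breaking bonds have made and the share of its change in bond order that C4-C6 has made, all at the transition state. Within the individual members, O9-C3 is further along than C4-C6 at the transition state of the isopropoxy member, and at the transition state of the 4-pyridyl member, C4-C6 is less advanced than O9-C3. As for how evenly the bonds change, the synchronicity at the transition state of the isopropoxy member, 0.52, is smaller than that at the transition state of the 4-pyridyl member, 0.61. Along the path, the transition state is central in both members.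

The step ends at `CC(C)O/C=C\CCC=O` and `O=CCC/C=C\c1ccncc1`, and for these two, the reaction energy in electronic energy between the separate, relaxed molecules of the two sides at ωB97M-V/def2-TZVP//B3LYP-D3(BJ)/def2-SVP in the gas phase for the isopropoxy member, -16.0 kcal/mol, is higher than that for the 4-pyridyl member, -18.0 kcal/mol. The barrier in electronic energy above the reactant at its lowest located minimum at B3LYP-D3(BJ)/def2-SVP in the gas phase for the 4-pyridyl member, 29.6 kcal/mol, is higher than that for the isopropoxy member, 24.4 kcal/mol.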